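The forecaster's first thought on seeing `c1(-c2nnc(S(=O)(C)=O)[nH]2)c2c(ccc1)cc(Br)c[n:9]2.c1cc(F)ccc1[CH2:5][Br:2]>>c1c2cc(c[n+:9]([CH2:5]c3ccc(cc3)F)c2c(cc1)-c1nnc([nH]1)S(=O)(C)=O)Br.[Br-:2]` was that two neutral molecules would become a cation and an anion.

In kind, the step is a substitution of halide by the ring nitrogen of a pyridine-type ring.

What would that separation of charge cost? The forecaster reasoned that the developing charges would have only their mutual attraction for support. It expected a strongly polarised transition state and a late one.

How good a nucleophile should N9 be? The forecaster judged it a poor one. It thought that the ring junction and the neighbouring triazole would hinder the approach of the benzyl group. It expected the ring bromine and the methylsulfonyl triazole to draw electron density away from the lone pair. It also expected the hydrogen on the triazole nitrogen to lie against N9 and to need twisting away.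

What might help the step along? The forecaster thought that the benzene ring on C5 would delocalise charge and ease the loosening of C5-Br2. The para fluorine should have little net effect. The triazole hydrogen might turn toward the departing bromide and stabilise it. The forecaster argued that attraction between the two partners should also lower the apparent barrier. It judged that these aids would offset part of the hindrance.

What should the two changing bonds look like? The forecaster expected C5-Br2 to be clearly stretched, and it reasoned that the leaving group would need electrostatic support. It expected N9-C5 to stay clearly longer than a finished bond, and hindrance should keep it somewhat long.

How high does the barrier lie?
The origin of energies and structures is OrbMol v2 (a neural network potential). Counting starts at the isolated molecules, with gas-phase electronic energy, save where noted. The climb comes out as a barrier of 30.3 kcal/mol. The blind guess of 21.0 kcal/mol for the barrier lies 9.3 kcal/mol under the calculated value. One starting conformer underlies the barrier.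

What surrounds C5 at the transition state? GFN2-xTB yielded charges and Wiberg bond orders. The atoms N9, C5 and Br2 make an angle N9-C5-Br2 of 158° in the transition state. On the two partners, the substrate has given up charge at the saddle point, and the fluorobenzyl bromide has taken up charge at the transition state.

How far has N9-C5 come? The computation gives an N9-C5 distance of 1.95 Å in the transition state. The forecast of 2.05 Å for N9-C5 is 0.10 Å longer than the calculated value. The same structure shows a bond order of 0.40 for N9-C5. Next comes N9-C5 measuring 1.50 Å at the path's end.

And what of C5-Br2, the bond that breaks? The saddle point shows a bond order of 0.36 for C5-Br2 in the transition state. Its computed lengths are C5-Br2 measuring 1.97 Å at the path's reactant end and C5-Br2 measuring 2.68 Å at the saddle. The forecast of 2.50 Å for C5-Br2 is 0.18 Å shorter than the calculated value. The potential imitates ωB97M-V with def2-TZVPD.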